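Let us stand at the reactant end of the path, with the molecule just as it is drawn on the left of the arrow. The whole change on the board is `CCC(=O)/[CH:5]=[CH:7]/[CH2:6][B:3]1OCCO1>>CCC(=O)[C@@H:5]([CH:7]=[CH2:6])[B:3]1OCCO1`. The ring in this molecule has five members, two of them oxygens, and it looks the same on both sides of the arrow.

Now we read along the chain. B3 is bonded to C6, a methylene carbon. C6 is bonded to C7, and C7 is joined by a double bond to C5. C5 carries the carbonyl group, and an ethyl group stands on the other side of that carbonyl. On the right of the arrow, B3 sits on C5, C5 is a stereocentre, and C7 and C6 are joined by a double bond, with C6 as a methylene end.

As drawn, from left to right, this step is a 1,3-borotropic shift of an allylboron compound.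

Let us write down what has to change. Count the hydrogens: C5 and C7 hold one each on both sides of the arrow, and C6 holds two on both sides, so no hydrogen has to move. One bond forms, B3-C5, and one breaks, B3-C6. In the drawing, C7-C5 drops to a single bond and C6-C7 rises to a double bond. The ring, the carbonyl group and the ethyl group stand outside these changes. B3 trades one carbon partner for another, and C7 stays in the middle of the three-carbon unit.

The path runs in one stage. For the walk along the path, we agree on this: unless something else is named, an energy here is an electronic energy at B3LYP-D3(BJ)/def2-SVP in the gas phase, and a barrier is counted from the minimum at the reactant end of the path. Bond orders are Wiberg bond orders in the IAO basis.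

We keep our eyes on B3 and on its two carbon partners, C5 and C6. 26% into the stretch of the path in which the bonds change, the electronic energy at B3LYP-D3(BJ)/def2-SVP in the gas phase stands at 26.5 kcal/mol above the minimum at the reactant end of the path; B3-C5 is 2.31 Å long (bond order 0.15), B3-C6 is 1.61 Å long (0.81).

How high does the path reach above the reactant end? The calculation gives a barrier in electronic energy above the minimum at the reactant end of the path at B3LYP-D3(BJ)/def2-SVP in the gas phase that comes to 37.6 kcal/mol. Beside that barrier we place a barrier in electronic energy above the minimum at the reactant end of the path at ωB97M-V/def2-TZVP//B3LYP-D3(BJ)/def2-SVP in the gas phase that comes to 36.9 kcal/mol.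

Where does the transition state lie? The transition state lies at 54% of the stretch of the path in which the bonds change.

How far have the bond changes come there? Judged by how far the bond changes have come at the transition state, 50% on average (under 40% early, over 60% late), the transition state is central; the per cent of the stretch says where it lies on the way, which is another measure.

Let us look at B3-C5 and B3-C6 at that transition state. 54% into the stretch of the path in which the bonds change, the electronic energy at B3LYP-D3(BJ)/def2-SVP in the gas phase stands at 37.6 kcal/mol above the minimum at the reactant end of the path; B3-C5 is 1.89 Å long (bond order 0.43), B3-C6 is 1.89 Å long (0.45).

The point at 54% of that stretch is not the path's end: its energy stands 34.2 kcal/mol above the minimum at the product end of the path. The step comes with a reaction energy of 3.4 kcal/mol in electronic energy between the minima at the two ends of the path at B3LYP-D3(BJ)/def2-SVP in the gas phase.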